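On seeing `O1CC(=O)N(C(N1C)=S)[c:3]1[cH:9][c:2](ccc1OC)Cl.F[C:6](F)F>>[C:2]1(Cl)C=CC(OC)=[C:3]([C@H:9]1[C:6](F)(F)F)N1C(=O)CON(C1=S)C`, the forecaster thought of a highly reactive and strongly electrophilic radical attacking the ring carbon C9. The forecaster pictured C9 between the chlorine-bearing C2 and the nitrogen-bearing C3.

What happens here is an addition of a small carbon radical to a ring carbon of a six-membered aromatic ring.

The forecaster reasoned that the new carbon-carbon bond would be strong and the step clearly exothermic. That should mean an early transition state with a long forming bond and a low barrier. The chlorine on C2 and the nitrogen on C3 should each give the new radical slight stabilization. The forecaster judged the methoxy group to lie meta to C9 and to give the polar transition state no direct help there. The ring nitrogen was thought to have its lone pair tied up in the heterocycle. Chlorine was thought to pull electron density from the ring in a way that would not help an electrophilic radical. C9 should also pay some penalty for lying between two substituents. The forecaster expected attraction between the radical and the large substrate to lower the energy of the transition state. The forecaster concluded that the barrier would sit slightly above that of an open, activated position and that the forming bond would be long.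

As drawn, the product has C9 bonded to C6, to its hydrogen, to C2 and to C3, and the unpaired electron is drawn on C2.

For what follows, the scale is gas-phase electronic energy, from the isolated molecules. The origin of both geometries and energies is OrbMol v2 (a neural network potential).

The addition comes out with a 3.0 kcal/mol barrier. The blind forecast of 4.5 kcal/mol for the barrier ended up 1.5 kcal/mol too high. For the step as a whole, the balance is a reaction energy of -23.9 kcal/mol, between the separate, relaxed molecules of both sides. The path was followed from one starting conformer.

Now the ring bonds on both sides of C9. The ring around this carbon has C2-C9 of length 1.39 Å at the start of the path and a C9-C3 distance of 1.38 Å at the path's reactant end. Next to these stand a C2-C9 distance of 1.41 Å at the saddle and a C9-C3 distance of 1.40 Å at the saddle point. Then come a C2-C9 distance of 1.50 Å at the product end and a C9-C3 distance of 1.50 Å in the path's last minimum.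

The one bond drawn as new is C9-C6. The computation finds C9-C6 measuring 1.54 Å at the path's end. Set beside it stands a C9-C6 distance of 2.21 Å at the transition state. The forecast of 2.32 Å for C9-C6 came out 0.11 Å too long. The potential imitates ωB97M-V/def2-TZVPD. The energy of the separated reactants was raised by four tenths of a kcal/mol, to agree with DFT on similar steps.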